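`C=C/[CH:6]=[N+:8](\C)[CH2-:9].Br[C:1]#[CH:4]`

Two bonds have to be made in this step, C6-C1 and C9-C4, and no bond is drawn as breaking: `C=C/[CH:6]=[N+:8](\C)[CH2-:9].Br[C:1]#[CH:4]>>C=C[C@@H:6]1[N:8](C)[CH2:9][CH:4]=[C:1]1Br`. On the left stands `C=C/[CH:6]=[N+:8](/[CH2-:9])C`, with a formal positive charge on N8 and a formal negative charge on the methylene carbon C9. N8 also bears a methyl group, and C6, joined to N8 by a double bond, bears a vinyl group. The other reactant, `[CH:4]#[C:1]Br`, is a terminal alkyne: C1 bears the bromine atom, C4 bears the hydrogen atom, and C1-C4 is drawn as a triple bond.

The product `C=C[C@H:6]1[C:1](Br)=[CH:4][CH2:9][N:8]1C` holds a five-membered ring. That ring runs from C6 through N8, C9, C4 and C1 and back to C6. C6-N8 drops to a single bond, and N8 ends with no formal charge. C1-C4 is drawn as a double bond in the ring, with the bromine atom still on C1 and the hydrogen atom still on C4. N8-C9 is drawn as a single bond on both sides of the reaction. C6 now carries a hydrogen atom, the vinyl group, N8 and C1, and the product is drawn with a defined configuration at this carbon. The vinyl group and the methyl group on N8 are drawn unchanged.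

As drawn, from left to right, this step is a 1,3-dipolar cycloaddition of an azomethine ylide to an alkyne.

What the drawings leave open is what happens on the path between them. By bond order is meant the Wiberg bond order in the IAO basis, by charge the IAO charge. Unless something else is named, barriers are counted from the complex of the two partners and given in electronic energy, in the gas phase, at B3LYP-D3(BJ)/def2-SVP. The path has a single stage.

Where on the path does the transition state lie? The transition state lies at 18% of the stretch of the path in which the bonds change. How high does the energy stand there? The calculation finds a 2.2 kcal/mol barrier at B3LYP-D3(BJ)/def2-SVP in the gas phase, in electronic energy, above the complex of the two partners. Beside it stands a 3.1 kcal/mol barrier at ωB97M-V/def2-TZVP//B3LYP-D3(BJ)/def2-SVP in the gas phase, in electronic energy, above the complex of the two partners. How far have the bond changes come at the transition state? Judged by how far the bond changes have come at the transition state, 14% on average (under 40% early, over 60% late), the transition state is early; the per cent of the stretch says where it lies on the way, which is another measure.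

The atoms to look at along the path are two pairs: C6 with C1, and C9 with C4. 25% of the way along the stretch of the path in which the bonds change, the electronic energy at B3LYP-D3(BJ)/def2-SVP in the gas phase lies 1.8 kcal/mol above the complex of the two partners; C6-C1 measures 2.58 Å (bond order 0.19), C9-C4 measures 2.42 Å (0.26).

The same two pairs, C6 with C1 and C9 with C4, are the ones to read again. 76% of the way along that stretch, the energy lies at -41.7 kcal/mol; C6-C1 measures 1.95 Å (bond order 0.72), C9-C4 measures 1.73 Å (0.88). The point at 76% of that stretch is not the path's end: its energy stands 36.3 kcal/mol above the minimum at the product end of the path. The step comes with a -78.0 kcal/mol reaction energy at B3LYP-D3(BJ)/def2-SVP in the gas phase, in electronic energy, between the minima at the two ends of the path.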